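`COC(=O)O[C:2]1=[C:8](C(=O)OC)[C@H:6]2O[C@@H:9]1[CH:1]=[CH:7]2`

The bonds to be broken are C6-C7 and C9-C1, as the labels in `COC(=O)O[C:2]1=[C:8](C(=O)OC)[C@H:6]2O[C@@H:9]1[CH:1]=[CH:7]2>>COC(=O)O[c:2]1[c:8](C(=O)OC)[cH:6]o[cH:9]1.[CH:7]#[CH:1]` show. The step drawn here, read from left to right, is a retro-Diels-Alder loss of an alkyne from a 7-oxanorbornadiene to a furan.

What is the molecule on the left? The reactant `COC(=O)O[C:2]1=[C:8](C(=O)OC)[C@@H:6]2[CH:7]=[CH:1][C@H:9]1O2` is a bicycle: a six-membered carbon ring spanned by a bridging oxygen. The carbon ring runs C2, C8, C6, C7, C1, C9 and back to C2, and the oxygen links C6 to C9. One double bond joins C2 and C8, and the other joins C1 and C7.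

What comes away, and what stays? With C6-C7 and C9-C1 broken, the carbon ring falls into two fragments. C1 and C7, each with its hydrogen, leave as the alkyne `C#C`. C6, C8, C2, C9 and the bridging oxygen stay joined as the furan `COC(=O)Oc1cocc1C(=O)OC`. That furan has a five-membered ring, and its one atom other than carbon is the oxygen.

What becomes of the bonds that remain? Written with localised double bonds, the furan shows C6-C8 as a double bond, so C6-C8 rises to a double bond. C2-C9 rises to a double bond in the same way. C8-C2 drops to a single bond. C1-C7 rises from a double bond to a triple bond. Each of these is a change of bond order, so no new bond forms between atoms that were apart.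

What sits at the reacting atoms? C2 bears the oxygen of a methyl carbonate group, and C8 bears a methyl ester group. Both groups stay on these two carbons in the furan, where they are neighbours. C6 and C9 each bear one hydrogen and the bridging oxygen. C1 and C7 each bear one hydrogen and nothing else.

Are the two breaking bonds alike as drawn? C6-C7 starts at the carbon next to C8, the one with the ester group, and C9-C1 starts at the carbon next to C2, the one with the carbonate oxygen.

Counted from the minimum at the reactant end of the path, the energies are electronic, at B3LYP-D3(BJ)/def2-SVP in the gas phase; how far a bond has come is measured by the share made of its change in Wiberg bond order from end to end of the path. This step's barrier is 38.7 kcal/mol and its reaction energy +11.1 kcal/mol. The saddle point has C6-C7 at 2.10 Å (bond order 0.41) and C9-C1 at 2.21 Å (bond order 0.36).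

60%: so far, on the mean, the two breaking bonds have come at the saddle point; over 90 steps of the class, computed alike, the median is 60%, and the middle eight tenths run from 59% to 62%: this step lies at that median. Of these steps the half with a reaction energy of +11.2 kcal/mol or under has its saddle points at a median of 60%, the other half at 61%: within a point of each other: in this class the two halves do not part; this step is of the less uphill half. Three classes, computed alike and ordered by their median reaction energies, each with that median and, behind it, the median of how far the bonds have come at its saddle points: a 1,3-dipolar cycloaddition of a nitrile oxide to an alkyne, 118 steps: -76.2 kcal/mol, 18%; a [2+2] cycloaddition of a ketene with a carbonyl compound to a beta-lactone, 342 steps: -30.7 kcal/mol, 34%; this step's class, 90 steps: +11.2 kcal/mol, 60%. In this step's class the bonds have come within 2 points of the class's median in eight of ten or more of the steps: so much to allow for on a next step of the class.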